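`C[c:4]1[cH:2][cH:7]c(=O)o[cH:5]1.CC(C)(C)[C:3]#[CH:6]>>CC(C)(C)[C:3]1=[CH:6][C@H:5]2OC(=O)[C@@H:7]1[CH:2]=[C:4]2C`

`O=c1o[cH:5][c:4](C(F)(F)F)[cH:2][cH:7]1.CC(C)(C)[C:3]#[CH:6]>>CC(C)(C)[C:3]1=[CH:6][C@H:5]2OC(=O)[C@@H:7]1[CH:2]=[C:4]2C(F)(F)F`

Each of the two reactions drawn here, read from left to right, is a Diels-Alder reaction of a 2-pyrone with an alkyne.

What stays the same in the methyl member and the trifluoromethyl member: the alkyne, the pyrone skeleton and every bond that changes. The alkyne carries a tert-butyl group on C3 and a hydrogen on its terminal carbon, C6. The pyrone is a six-membered ring of five carbons and one oxygen, and the carbonyl carbon sits between that ring oxygen and C7. Going round from C7, the ring runs C7, C2, C4, C5, and C5 closes back onto the ring oxygen. The diene is C7=C2 joined to C4=C5 through C2-C4.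

Two bonds form: C7-C3 and C5-C6. Nothing breaks as drawn. C3-C6 drops from a triple to a double bond, C7-C2 and C4-C5 each drop to a single bond, and C2-C4 rises to a double bond.

The one change is the group on C4: methyl in the methyl member, trifluoromethyl in the trifluoromethyl member. C4 forms no new bond itself. It is bonded directly to C5, which does, and it lies two bonds from C7, through C2.

Each product is a bicycle. A new six-membered carbon ring runs C7, C3, C6, C5, C4, C2, and the ring oxygen and carbonyl carbon now form a lactone bridge between C5 and C7.

Both members' barriers are counted from the separated molecules; no structure is optimised anew for the other kind of energy: geometries and harmonic frequencies are those of B3LYP-D3(BJ)/def2-SVP; the numbers compared are barriers at B3LYP-D3(BJ)/def2-SVP in the gas phase; at 1.0 kcal/mol or less a gap counts as too close to call; to get the zero-point-corrected energy, the harmonic vibrations' zero-point energy is added to the electronic energy.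

The methyl member's barrier stands at 18.5 kcal/mol and the trifluoromethyl member's at 17.1 kcal/mol in electronic energy; between the two lies a gap of 1.4 kcal/mol, the trifluoromethyl member being the lower.

The methyl member comes to a barrier of 19.2 kcal/mol in the zero-point-corrected energy, the trifluoromethyl member to one of 17.8 kcal/mol; the trifluoromethyl member's is the lower by 1.4 kcal/mol.

From electronic energy to the zero-point-corrected energy the methyl member's barrier moves by +0.7 kcal/mol and the trifluoromethyl member's by +0.7 kcal/mol; the gap, the trifluoromethyl member's barrier less the methyl member's, stays at -1.4 kcal/mol: no move, to the tenth.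

Across 533 counted pairs of 315 reactions in this class, the same change of the kind of energy moves a barrier by 0.7 kcal/mol in the median and a pair's gap by 0.2 kcal/mol, sizes without sign; eight of ten gaps move by 0.3 kcal/mol or less; where the gap is called in electronic energy, in 344 pairs, the order holds in the zero-point-corrected energy in 336, turns in none and is too close to call in 8; this pair is among those counted.

For a further pair of this class, the gap in the zero-point-corrected energy is usually found within 0.3 kcal/mol of the gap in electronic energy; a single barrier is another matter: its median move, 0.7 kcal/mol, is at least twice the gap's, 0.2 kcal/mol; how true the harmonic treatment is lies outside these numbers.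

Worked on this pair: a move of 0.0 kcal/mol, within the 0.3 kcal/mol that eight of ten keep; the order of the two holds, with the trifluoromethyl member the lower in electronic energy as in the zero-point-corrected energy.

How often such an estimate holds was counted on some computed cases of the class; for further cases it may hold less often.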